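Exam question: for the step `Cc1c[nH:7][c:8](=[O:2])cn1.[OH2:9]>>Cc1c[n:7][c:8]([OH:2])cn1.[OH2:9]`, trace the path from the reactant end to the product end, and state the position of the transition state and the sequence of the bond changes.

Answer: At the reactant end stand the six-membered ring `Cc1c[nH:7][c:8](=[O:2])cn1` and water, `[OH2:9]`. The ring carries H7 on N7, and its atom C8 is joined to N7 and bears O2 through a drawn double bond. Water holds H9 on O9. The second ring nitrogen and the methyl group take part in none of the drawn bond changes. The right-hand side of the drawing shows `Cc1c[n:7][c:8]([OH:2])cn1` and `[OH2:9]`: the former H9 now stands on O2, N7 is bare of hydrogen, and O9 holds the former H7 in place of H9. Two bonds form, H7-O9 and O2-H9, and two break, H7-N7 and O9-H9. C8-O2 drops to a single bond. As drawn, from left to right, this step is a tautomerisation by a 1,3-proton shift over one relay molecule.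

Convention first: energies are given in electronic energy at B3LYP-D3(BJ)/ma-def2-SVP (with p functions on hydrogen) in a conductor-like polarizable continuum model of water and a barrier is counted from the complex of the two partners, unless something else is named; the geometries were optimised in that medium too. Throughout, the bond orders are of Wiberg's kind, in the IAO basis. The path has a single stage.

Turning to H7 and H9, the point at 2% of the stretch of the path in which the bonds change has an electronic energy at B3LYP-D3(BJ)/ma-def2-SVP (with p functions on hydrogen) in a conductor-like polarizable continuum model of water of 1.4 kcal/mol above the complex of the two partners, with 1.75 Å for H7-O9 (bond order 0.10), 1.69 Å for O2-H9 (0.13), 1.04 Å for H7-N7 (0.78), 0.99 Å for O9-H9 (0.74).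

Where does the transition state lie? The transition state lies at 52% of the stretch of the path in which the bonds change.

How far have the four forming and breaking bonds come there? The four forming and breaking bonds have made 50% of their change in bond order at the transition state, on average: by that measure (under 40% early, over 60% late) it is central; where it lies on the way, in per cent of the stretch, is another measure.

How high does the path go? The calculation gives a barrier of 15.5 kcal/mol above the complex of the two partners, in electronic energy at B3LYP-D3(BJ)/ma-def2-SVP (with p functions on hydrogen) in a conductor-like polarizable continuum model of water. Beside it stands a barrier of 16.4 kcal/mol above the complex of the two partners, in electronic energy at ωB97M-V/def2-TZVP//B3LYP-D3(BJ)/ma-def2-SVP (with p functions on hydrogen) in a conductor-like polarizable continuum model of water.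

At the transition state, how long are H7-O9, O2-H9, H7-N7 and O9-H9? The point at 52% of the stretch of the path in which the bonds change has an electronic energy at B3LYP-D3(BJ)/ma-def2-SVP (with p functions on hydrogen) in a conductor-like polarizable continuum model of water of 15.5 kcal/mol above the complex of the two partners, with 1.17 Å for H7-O9 (bond order 0.47), 1.30 Å for O2-H9 (0.37), 1.35 Å for H7-N7 (0.41), 1.16 Å for O9-H9 (0.50).

Of the two bonds that break, H7-N7 and O9-H9, which has come further at the transition state? At the transition state, O9-H9 is less advanced than H7-N7.

Do the bonds change together or one after the other? Along the path O2-H9 and O9-H9 change together. For the two bonds of H9, O2-H9 has made half of its change by 55% of the stretch of the path in which the bonds change, and O9-H9 has made half of its change by 55% of that stretch. For the two bonds of H7, H7-O9 has made half of its change by 49% of that stretch, and H7-N7 has made half of its change by 49% of that stretch.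

Then look at H7 and H9 once more, where the point at 98% of the stretch of the path in which the bonds change has an electronic energy at B3LYP-D3(BJ)/ma-def2-SVP (with p functions on hydrogen) in a conductor-like polarizable continuum model of water of 4.6 kcal/mol above the complex of the two partners, with 0.99 Å for H7-O9 (bond order 0.72), 1.00 Å for O2-H9 (0.70), 1.74 Å for H7-N7 (0.15), 1.65 Å for O9-H9 (0.15). The step as a whole has a reaction energy of 3.8 kcal/mol between the minima at the two ends of the path, in electronic energy at B3LYP-D3(BJ)/ma-def2-SVP (with p functions on hydrogen) in a conductor-like polarizable continuum model of water.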